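As drawn, `FC(F)[C:2]#[N+:8][S-:4].C[C:1](C)=[CH:7]CC#N>>C[C:1]1(C)[S:4][N:8]=[C:2](C(F)F)[C@H:7]1CC#N` carries a difluoromethyl group on C2, two methyl groups on C1, and a hydrogen and a cyanomethyl group on C7. The step drawn here, read from left to right, is a 1,3-dipolar cycloaddition of a nitrile sulfide to an alkene.

What is each molecule? In `FC(F)[C:2]#[N+:8][S-:4]` three heavy atoms form a chain: C2 is triply bonded to N8, N8 bears the formal positive charge, and S4, at the end of the chain, bears the formal negative charge. The difluoromethyl group is the one substituent on this chain. The partner, `C[C:1](C)=[CH:7]CC#N`, is an alkene whose double bond C7-C1 joins C1, which bears no hydrogen, to C7, which bears one. Its cyano group stands one methylene group away from C7 and stays as drawn through the step.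

Which bonds change? Two bonds form: C2-C7 and S4-C1. Each end of the three-atom chain thus bonds to one carbon of the alkene, with the carbon end going to the hydrogen-bearing C7 and the sulfur end to the dimethyl-substituted C1. C7-C1 drops to a single bond, and C2-N8 drops from a triple to a double bond. No bond breaks.

What is new in the product? In `C[C:1]1(C)[S:4][N:8]=[C:2](C(F)F)[C@H:7]1CC#N` the two new bonds close a ring of five atoms, and the formal charges are gone. C1 bears S4 beside its two methyl groups, C2 bears the difluoromethyl group and a double bond to N8, and C7 is a stereocentre with its hydrogen and cyanomethyl group.

On geometries from B3LYP-D3(BJ)/def2-SVP throughout: electronic energies in the gas phase, with barriers from the complex of the two partners. The two molecules first bind to a complex that lies 1.8 kcal/mol below them at B3LYP/def2-SVP; from the separated molecules the saddle point stands at 11.6 kcal/mol: the barriers here count from the complex, where the climb starts. The depth of the complex is no sharp number here: in a double-zeta basis close partners borrow each other's basis functions, and that lowers both the complex and the transition state by a few kcal/mol against the separated molecules.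

This step's barrier reads 13.4 kcal/mol at B3LYP/def2-SVP and 10.1 kcal/mol at B3LYP-D3(BJ)/def2-SVP, a move by -3.3 kcal/mol. The class's own record, 667 steps computed alike: a median move of -2.7 kcal/mol, eight of ten from -3.8 kcal/mol to -1.2 kcal/mol: this step lies inside that span. A next step of this class computed alike: its barrier at B3LYP/def2-SVP plus the class's median, give or take 1.5 kcal/mol, is what to expect at B3LYP-D3(BJ)/def2-SVP: it held in eight of ten or more of these steps. On this step itself 13.4 kcal/mol with the median added gives 10.7 kcal/mol, 0.6 kcal/mol from the 10.1 kcal/mol at B3LYP-D3(BJ)/def2-SVP: within that allowance; without the median added the miss is 3.3 kcal/mol; this step is one of the 667 steps counted.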